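The question is which bonds change in the step `COC(=O)[C:4]1=[C:8](C(=O)OC)[C:1](=[O:6])[C:10](=[O:7])[O:5]1>>COC(=O)[C:4]([C:8](C(=O)OC)=[C:1]=[O:6])=[O:5].[C-:10]#[O+:7]` and how high its barrier is.

Two bonds have to break, O5-C10 and C10-C1, and none has to form. Both of them end at C10, so this one carbon atom leaves the ring with its oxygen O7 as carbon monoxide.

The reactant is a five-membered ring of C4, C8, C1, C10 and O5. C4 and C8 are joined by the double bond of the ring, and each of them bears a methyl ester group. C1 is a ketone carbon with a double bond to O6. C10 carries O7 as a carbonyl oxygen and is bonded to O5, so that part of the ring is a cyclic ester. O5 links C10 to C4 and closes the ring.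

Take C10 away and the four ring atoms that remain, C4, C8, C1 and O5, form an open chain with two open ends, O5 and C1. Each end has lost its bond to C10 and has to make up for it within the chain. O5 keeps C4 as its one neighbour, and O5-C4 rises to a double bond. C4 is now a ketone carbon beside its ester group. C1 keeps C8 and O6 as neighbours, and C1-C8 rises to a double bond. C8-C4 drops to a single bond, which leaves C8 with its ester group, C4 and the double bond to C1. The unit C8, C1, O6 as drawn is a ketene. In the other fragment C10 has O7 as its one neighbour, and C10-O7 rises to a triple bond. As drawn, C10 bears the negative formal charge and O7 the positive one. The two ester groups stand on C4 and C8 on both sides of the arrow. One ring has become two open fragments, the keto ketene and carbon monoxide.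

No structure was relaxed in a solvent: each number there rests on single points at the gas-phase geometries and is set against the gas phase; energies are electronic, at B3LYP-D3(BJ)/def2-SVP, the barrier counted from the minimum at the reactant end of the path; 0.5 kcal/mol or less counts as about the same.

The calculation gives this loss of carbon monoxide a barrier of 22.8 kcal/mol in the gas phase.

The conductor-like model raises the barrier by 2.1 kcal/mol in acetonitrile and raises it by 1.2 kcal/mol in toluene.

SMD raises the barrier by 3.3 kcal/mol in acetonitrile and raises it by 2.2 kcal/mol in toluene.

The two continuum models part most for acetonitrile: SMD gives a barrier 1.2 kcal/mol higher than the conductor-like model.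

The charges are IAO charges.

The labelled atoms are the ring atoms C4, C8, C1, C10 and O5 with the carbonyl oxygens O6 on C1 and O7 on C10, and at them O5-C10 and C10-C1 break, O5-C4 and C1-C8 rise to double bonds, C8-C4 drops to a single bond and C10-O7 rises to a triple bond.

Signs aside, the labelled atoms bear about as much charge at the transition state as at the reactant end of the path.

Of every 100 steps computed alike whose labelled atoms bear about as much charge, signs aside, at the transition state, acetonitrile in the conductor-like model lowers the barrier in 47, leaves it about the same in 35 and raises it in 18: this step is one of the 18 with the higher barrier; in SMD acetonitrile raises this step's barrier.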